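Student: What does this allylic azide do when it shifts, and how high is the barrier for that shift?

Tutor: Start with the drawing, `COC(=O)O[C:3](=[CH2:5])[CH2:9][N:8]=[N+:7]=[N-:1]>>COC(=O)O[C:3]([CH2:5][N:1]=[N+:7]=[N-:8])=[CH2:9]`, and with the groups on its reacting atoms. C3 bears the oxygen of a methyl carbonate group and stands between two carbons: C5, a methylene end joined to it by a double bond, and C9, a methylene joined to it by a single bond. C9 also bears the azide group, attached through N8, with N7 in the middle and N1 at the free end of the chain. As drawn, from left to right, this step is a [3,3]-sigmatropic shift of an allylic azide (Winstein rearrangement). The molecules on the two sides of this step are the same, though atoms have changed places: the step is degenerate. The bond N1-C5 forms and the bond N8-C9 breaks. C3-C5 drops to a single bond, and C9-C3 rises to a double bond. In the product C5 bears the azide group through N1, with N8 now at its free end, and C9 is the methylene end of the alkene. The geometries come from B3LYP-D3(BJ)/def2-SVP; the barriers, electronic energies in the gas phase, count from the reactant at its lowest located minimum. At B3LYP-D3(BJ)/def2-SVP this step's barrier is 28.0 kcal/mol, at ωB97M-V/def2-TZVP 29.1 kcal/mol: a move by +1.1 kcal/mol. Computed alike, 141 steps of its class show a median move of +2.3 kcal/mol; eight of ten of those steps lie between +1.5 kcal/mol and +3.1 kcal/mol: this step lies under the lower end of that span. For a next step computed alike expect the barrier at ωB97M-V/def2-TZVP within 0.8 kcal/mol of its barrier at B3LYP-D3(BJ)/def2-SVP plus the class's median: the sum lay that near in eight of ten or more of the steps counted. Before anything is added, this step's two barriers stand 1.1 kcal/mol apart; the median puts the sum at 30.3 kcal/mol, a distance of 1.2 kcal/mol: outside the allowance; here the barrier at B3LYP-D3(BJ)/def2-SVP taken as it is lies nearer than the sum. This step is itself among the 141 steps counted.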